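What the forecaster could see was the drawn reaction, with the bonds that change; what it could not see was any number of the calculation. The reaction as drawn is `COC(=O)[C:9]#[N+:2][N-:3]C.CCO[C:4](C)=[CH2:8]>>CCO[C@:4]1(C)[N:3](C)[N:2]=[C:9](C(=O)OC)[CH2:8]1`. As drawn, from left to right, this step is a 1,3-dipolar cycloaddition of a nitrile imine to an alkene. Partner A is `C[N-:3][N+:2]#[C:9]C(=O)OC`, which bears N2, N3 and C9, and partner B is `[CH2:8]=[C:4](C)OCC`, which bears C4 and C8. Partner A is a chain of C9, N2 and N3. C9 carries the ester group, N3 carries a methyl group and the formal negative charge, and N2 carries the formal positive charge. Partner B has a carbon-carbon double bond between C4 and C8. C4 carries an ethoxy group and a methyl group, and C8 is an unsubstituted methylene end. In the drawn product, C9-C8 and N3-C4 are new bonds that close a five-membered ring of N3, N2, C9, C8 and C4. C8-C4 drops to a single bond, and C9 and N2 are joined by a double bond in the ring.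

The forecaster reasoned that the ester group would lower the empty orbital of partner A and concentrate its coefficient on C9. The alkoxy group on C4 should likewise raise the filled orbital of partner B and concentrate its coefficient on C8. The main interaction would then run between C9 and C8. The forecaster judged that this match should make the addition fast. A barrier below that of an unactivated dipole with an unactivated alkene was expected, and the forecaster thought partner A already highly reactive. Charge transfer was expected to run from C8 into C9, which should make the transition state markedly asynchronous. C9-C8 should already stand close to a typical forming carbon-carbon bond, and N3-C4 would lag well behind. The forecaster argued that C4 would become a fully substituted centre carrying the alkoxy and methyl groups. It thought that lone-pair repulsion between nitrogen and the alkoxy oxygen should also discourage early approach there. The step was expected to be strongly exothermic, with two new bonds gained at the expense of weak pi bonds. The forecaster concluded that the transition state should sit early and should resemble the separated molecules.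

Now the energies. For all that follow, unless something else is named, barriers are counted from the separated molecules and given in electronic energy, in the gas phase, at ωB97M-V/def2-TZVP//B3LYP-D3(BJ)/def2-SVP. Closing the ring yields a -72.5 kcal/mol reaction energy between the separate, relaxed molecules of the two sides, in electronic energy at ωB97M-V/def2-TZVP//B3LYP-D3(BJ)/def2-SVP in the gas phase. On the way to the ring the calculation gives a barrier that comes to 7.3 kcal/mol above the separated molecules, in electronic energy at ωB97M-V/def2-TZVP//B3LYP-D3(BJ)/def2-SVP in the gas phase. The blind forecast of 10.5 kcal/mol for the barrier in electronic energy above the separated molecules at ωB97M-V/def2-TZVP//B3LYP-D3(BJ)/def2-SVP in the gas phase came out 3.2 kcal/mol too high. The path has a single stage.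

Among the frontier orbitals stand the HOMO of partner B at -6.1 eV at B3LYP-D3(BJ)/def2-SVP and the LUMO of partner A at -1.3 eV at B3LYP-D3(BJ)/def2-SVP. Of the two possible pairings, the gap from the HOMO of partner A to the LUMO of partner B at B3LYP-D3(BJ)/def2-SVP, 7.6 eV, is larger than the gap from the HOMO of partner B to the LUMO of partner A at B3LYP-D3(BJ)/def2-SVP, 4.9 eV. The energy of the saddle point can also be viewed through its two partners. The electronic distortion energy of partner A at B3LYP-D3(BJ)/def2-SVP in the gas phase, 11.4 kcal/mol, is larger than that of partner B, 2.5 kcal/mol. Between the distorted partners the calculation finds an electronic interaction energy of -12.7 kcal/mol between the two distorted partners at the transition state at B3LYP-D3(BJ)/def2-SVP in the gas phase.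

The geometry of the saddle point has a C9-C8 distance of 2.30 Å at the transition state. The forecast of 2.18 Å for C9-C8 came out 0.12 Å too short, which counts as a hit. The other forming bond shows an N3-C4 distance of 2.86 Å. The forecast of 2.60 Å for N3-C4 came out 0.26 Å too short. For comparison, the ring has a C9-C8 distance of 1.51 Å at the product end of the path and an N3-C4 distance of 1.48 Å.

How far the bonds have come is a question of bond orders, and by bond order is meant the Wiberg bond order in the IAO basis, by charge the IAO charge, at B3LYP-D3(BJ)/def2-SVP. C9-C8 has made 23% of its change in bond order at the transition state, and N3-C4 has made 7% of its change in bond order. At the transition state, C9-C8 is further along than N3-C4. Elsewhere among the reacting atoms, the calculation has a bond order of 1.94 for C9-N2 at the transition state, a bond order of 1.60 for C8-C4 and a bond order of 1.53 for N3-N2. Between the partners, partner B has given up 0.15 e of charge at the transition state, and partner A has taken up 0.15 e of charge at the transition state. On average the two forming bonds stand at 15% of their change in bond order at the transition state. The blind forecast that the transition state would be early holds: the transition state is early.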